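On seeing `[NH:6]=[CH2:5].N[C:3](=O)[OH:4]>>N[C:3](=O)[NH:6][CH2:5][OH:4]`, the forecaster thought of a transfer through a ring of four reacting atoms: C3, O4, C5 and N6. I stay with the drawing for a moment. Partner A is `N[C:3](=O)[OH:4]`, which bears C3 and O4, and partner B is `[CH2:5]=[NH:6]`, which bears C5 and N6. C3 carries an amino group, a carbonyl oxygen and O4. N6 is double-bonded to C5. I read the changes off the two sides. N6-C3 forms. C5-O4 forms. C3-O4 breaks. C5-N6 drops to a single bond. O4 keeps its hydrogen, and N6 keeps its hydrogen. That much is settled, so I follow the forecast.

The forecaster reasoned that N6 would act as the nucleophile toward C3. It expected O4 to leave C3 and attack C5. The forecaster thought the amino group on C3 would make that carbon a weak electrophile, so the attack of N6 should not be cheap. It reasoned that the four-membered arrangement would force poor alignment of the bonds with the pi systems. The forecaster assumed that a one-step transfer with no proton relay should be costly. The forecaster concluded that these costs would all land in the barrier.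

Next, the geometry. The forecaster expected N6-C3 to lead because nitrogen lone-pair donation into the carbonyl would be the best interaction available. It pictured N6-C3 as already short at the transition state. It expected the hydroxyl transfer to lag and C5-O4 to stay long. The forecaster reasoned that one bond advanced and another beginning would balance out in a moderately exothermic step. The forecaster concluded that the transition state would be neither clearly early nor clearly late but central.

Now I turn to the calculation. What follows is electronic energy at ωB97M-V/def2-TZVP on geometries from B3LYP-D3(BJ)/def2-SVP in the gas phase wherever nothing else is named, with each barrier counted from the complex of the two partners. I start with the two ends. Between them I find a reaction energy in electronic energy between the minima at the two ends of the path at ωB97M-V/def2-TZVP//B3LYP-D3(BJ)/def2-SVP in the gas phase that comes to -11.0 kcal/mol. Now the height of the climb. The barrier in electronic energy above the complex of the two partners in the gas phase, always with the saddle point and the minima on both sides as optimised at B3LYP-D3(BJ)/def2-SVP, comes to 63.2 kcal/mol at B3LYP-D3(BJ)/def2-SVP, 64.0 kcal/mol at M06-2X/def2-TZVP and 61.8 kcal/mol at ωB97M-V/def2-TZVP. The blind forecast of 38.0 kcal/mol for the barrier in electronic energy above the complex of the two partners at ωB97M-V/def2-TZVP//B3LYP-D3(BJ)/def2-SVP in the gas phase lies 23.8 kcal/mol under the calculated value.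

I move to the bonds. The optimised structure has N6-C3 at 1.59 Å at the transition state. The forecast of 1.65 Å for N6-C3 is 0.06 Å longer than the calculated value and counts as a hit. The oxygen now bridges two carbons, and the computed geometry has C5-O4 at 2.17 Å. For this contact, the forecast of 2.00 Å for C5-O4 is 0.17 Å shorter than the calculated value. The bond that breaks shows C3-O4 at 1.36 Å at the reactant end of the path and then C3-O4 at 1.85 Å at the transition state. The new bonds settle at N6-C3 at 1.38 Å at the product end of the path and C5-O4 at 1.40 Å.

Lengths are done, so I go on to electrons. The bond orders are of Wiberg's kind, in the IAO basis and the charges are IAO charges, at B3LYP-D3(BJ)/def2-SVP. I note an N6-C3 bond order of 0.71 at the transition state and a C5-O4 bond order of 0.28. Beside these stand a C3-O4 bond order of 0.44 and a C5-N6 bond order of 1.63.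

What about the orbitals of the two partners? The gap from the HOMO of partner A to the LUMO of partner B at B3LYP-D3(BJ)/def2-SVP, 7.1 eV, is smaller than the gap from the HOMO of partner B to the LUMO of partner A at B3LYP-D3(BJ)/def2-SVP, 8.5 eV. I check the charge next. Partner B has given up 0.40 e of charge at the transition state, and partner A has taken up 0.40 e of charge at the transition state. At N6 I read -0.39 e on N6 at the reactant end of the path and then -0.26 e on N6 at the transition state. At O4 I read -0.50 e on O4 at the reactant end of the path and then -0.70 e on O4 at the transition state.

One question remains: how far has each bond come? N6-C3 stands at 63% of its change in bond order. C5-O4 stands at 28% of its change in bond order. C3-O4 stands at 58% of its change in bond order. The three forming and breaking bonds have made 50% of their change in bond order on average. As to the look of the transition state, the blind forecast that the transition state would be central holds: the transition state is central.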